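We have two molecules on the board, and we begin with what sits on their reacting atoms: `N#CC[C:3]#[N+:4][S-:7].C1C[C:9](=[O:8])C1>>N#CC[C:3]1=[N:4][S:7][O:8][C:9]12CCC2`. On the left, C3 carries a methylene group, and that methylene carries a cyano group. C3 is triply bonded to N4, which bears the positive formal charge. S7 hangs on N4 and bears the negative formal charge. On the right, C9 is the carbonyl carbon of a four-membered ring of carbon atoms, and O8 is its oxygen.

Now the product. Two bonds form, C3-C9 and S7-O8, so a five-membered ring closes through C3, N4, S7, O8 and C9. C9-O8 drops to a single bond, and C3-N4 is drawn as a double bond. C9 ends up shared between the new ring and the four-membered ring, and the cyano-bearing methylene stays on C3.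

The step drawn here, read from left to right, is a 1,3-dipolar cycloaddition of a nitrile sulfide to a carbonyl group. This way round is one of two ways in which these two partners could add; calculation alone does not settle which way such partners take in an experiment.

So we have one saddle point between these partners. How high does it stand? And since one saddle point can be quoted as several correct numbers, which number are we talking about when we say "the barrier"? The structure stays the same throughout what comes next; only the quantity we read from it changes.

Let us fix our terms: the level is ωB97M-V/def2-TZVP//B3LYP-D3(BJ)/def2-SVP in the gas phase, the energies are given in electronic energy and a barrier is counted from the separated molecules, unless something else is named. On those terms the step has a barrier of 19.2 kcal/mol above the separated molecules, in electronic energy at ωB97M-V/def2-TZVP//B3LYP-D3(BJ)/def2-SVP in the gas phase.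

We go through the kinds of energy one at a time. Zero-point energy is the vibrational energy that a structure keeps even in its lowest vibrational state. With that term in, we write down a barrier of 20.8 kcal/mol above the separated molecules, in electronic energy with zero-point energy at ωB97M-V/def2-TZVP//B3LYP-D3(BJ)/def2-SVP in the gas phase. Enthalpy comes next, and the board shows a barrier of 19.9 kcal/mol above the separated molecules, in enthalpy at ωB97M-V/def2-TZVP//B3LYP-D3(BJ)/def2-SVP in the gas phase. The step to free energy brings us to a barrier of 35.1 kcal/mol above the separated molecules, in free energy (harmonic, 1 atm) at ωB97M-V/def2-TZVP//B3LYP-D3(BJ)/def2-SVP in the gas phase. A new treatment of the low modes gives a barrier of 34.7 kcal/mol above the separated molecules, in free energy (low modes after Grimme, 1 atm) at ωB97M-V/def2-TZVP//B3LYP-D3(BJ)/def2-SVP in the gas phase. Changing the standard state of the harmonic treatment gives a barrier of 33.2 kcal/mol above the separated molecules, in free energy (harmonic, 1 M) at ωB97M-V/def2-TZVP//B3LYP-D3(BJ)/def2-SVP in the gas phase. With both changes made, we arrive at a barrier of 32.8 kcal/mol above the separated molecules, in free energy (low modes after Grimme, 1 M) at ωB97M-V/def2-TZVP//B3LYP-D3(BJ)/def2-SVP in the gas phase.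

Now we keep the geometries as they are and change only the level. The barrier in electronic energy above the separated molecules in the gas phase, always with the saddle point and the minima on both sides as optimised at B3LYP-D3(BJ)/def2-SVP, comes to 14.2 kcal/mol at B3LYP-D3(BJ)/def2-SVP, 16.9 kcal/mol at B3LYP-D3(BJ)/def2-TZVP, 19.8 kcal/mol at M06-2X/6-311+G(d,p) and 19.2 kcal/mol at ωB97M-V/def2-TZVP. Set beside the level of the geometries themselves, in electronic energy in the gas phase, the change from B3LYP-D3(BJ)/def2-SVP to B3LYP-D3(BJ)/def2-TZVP//B3LYP-D3(BJ)/def2-SVP raises the barrier, counted from the separated molecules, by 2.7 kcal/mol. Likewise, in electronic energy in the gas phase, the change from B3LYP-D3(BJ)/def2-SVP to M06-2X/6-311+G(d,p)//B3LYP-D3(BJ)/def2-SVP raises the barrier, counted from the separated molecules, by 5.6 kcal/mol.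

Where does the step lead, once the ring has closed? The path ends with a -19.4 kcal/mol reaction energy between the minima at the two ends of the path, in electronic energy at ωB97M-V/def2-TZVP//B3LYP-D3(BJ)/def2-SVP in the gas phase. The calculation also gives a -6.6 kcal/mol reaction energy between the minima at the two ends of the path, in electronic energy at B3LYP-D3(BJ)/def2-SVP in the gas phase.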